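How high is the barrier of this step, and what does that number include?

Start with the drawing: `CO[C:6]([C:2](C)=[CH2:9])=[CH2:1].FC(F)C[CH:5]=[O:7]>>CO[C:6]1=[C:2](C)[CH2:9][O:7][C@H:5](CC(F)F)[CH2:1]1`. The methoxy group sits on C6 and the methyl group on C2, the two inner carbons of the diene, while C1 and C9 are its methylene ends. In the aldehyde, C5 carries the carbonyl oxygen O7 and a chain that ends in two fluorines. As drawn, from left to right, this step is a hetero-Diels-Alder reaction of a diene with a heterodienophile. Two bonds form, C1-C5 and C9-O7, and the product holds a six-membered ring. C6-C2 rises to a double bond, C1-C6 drops to a single bond, C2-C9 drops to a single bond, and C5-O7 drops to a single bond.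

The forecaster reasoned that the two fluorines would make C5 more electrophilic and lower the barrier. The forecaster thought that an uncatalysed reaction of a carbonyl with a diene should still have to climb a barrier. The forecaster judged that trading the carbonyl pi bond and the diene for two sigma bonds and one new double bond should release energy. It reasoned that the strong carbonyl pi bond should make the release smaller than in an all-carbon case.

Before any figure, one convention: unless something else is named, an energy here is an electronic energy at ωB97M-V/def2-TZVP on geometries from B3LYP-D3(BJ)/def2-SVP in the gas phase and a barrier is counted from the separated molecules. The transition state is endo, with a ring of six reacting atoms. In the calculation, this saddle point has a 20.6 kcal/mol barrier above the separated molecules, in electronic energy at ωB97M-V/def2-TZVP//B3LYP-D3(BJ)/def2-SVP in the gas phase. The blind forecast of 20.0 kcal/mol for the barrier in electronic energy above the separated molecules at ωB97M-V/def2-TZVP//B3LYP-D3(BJ)/def2-SVP in the gas phase came out 0.6 kcal/mol too low, which counts as a hit.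

Now take the kinds of energy in turn. Zero-point energy is the energy of vibration that a molecule retains even in its lowest state. With that term included, the saddle point has a 22.4 kcal/mol barrier above the separated molecules, in electronic energy with zero-point energy at ωB97M-V/def2-TZVP//B3LYP-D3(BJ)/def2-SVP in the gas phase. Enthalpy brings a 21.8 kcal/mol barrier above the separated molecules, in enthalpy at ωB97M-V/def2-TZVP//B3LYP-D3(BJ)/def2-SVP in the gas phase. Passing to free energy, we reach a 35.7 kcal/mol barrier above the separated molecules, in free energy (harmonic, 1 atm) at ωB97M-V/def2-TZVP//B3LYP-D3(BJ)/def2-SVP in the gas phase. A different treatment of the low modes brings a 36.3 kcal/mol barrier above the separated molecules, in free energy (low modes after Grimme, 1 atm) at ωB97M-V/def2-TZVP//B3LYP-D3(BJ)/def2-SVP in the gas phase. Changing the standard state leads to a 33.8 kcal/mol barrier above the separated molecules, in free energy (harmonic, 1 M) at ωB97M-V/def2-TZVP//B3LYP-D3(BJ)/def2-SVP in the gas phase. With both of those choices made, the calculation arrives at a 34.4 kcal/mol barrier above the separated molecules, in free energy (low modes after Grimme, 1 M) at ωB97M-V/def2-TZVP//B3LYP-D3(BJ)/def2-SVP in the gas phase.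

From where is the climb counted? From the complex of the two partners, the same saddle point has a 25.1 kcal/mol barrier above the complex of the two partners, in electronic energy at ωB97M-V/def2-TZVP//B3LYP-D3(BJ)/def2-SVP in the gas phase. The same zero also carries a 29.1 kcal/mol barrier above the complex of the two partners, in free energy (harmonic, 1 atm) at ωB97M-V/def2-TZVP//B3LYP-D3(BJ)/def2-SVP in the gas phase. With the low modes treated differently, the figure is a 27.9 kcal/mol barrier above the complex of the two partners, in free energy (low modes after Grimme, 1 M) at ωB97M-V/def2-TZVP//B3LYP-D3(BJ)/def2-SVP in the gas phase.

How far apart do the two zeros lie? Counted from the complex of the two partners the barrier in electronic energy at B3LYP-D3(BJ)/def2-SVP in the gas phase is 6.9 kcal/mol higher than counted from the separated molecules. One caution: in a basis of this size each partner borrows the other's basis functions once the two are close, which lowers the complex and the transition state by a few kcal/mol against the separated molecules (basis-set superposition).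

Where does the step lead? The step has a reaction energy that comes to -27.6 kcal/mol between the separate, relaxed molecules of the two sides, in electronic energy at ωB97M-V/def2-TZVP//B3LYP-D3(BJ)/def2-SVP in the gas phase. The blind forecast of -21.0 kcal/mol for the reaction energy in electronic energy between the separate, relaxed molecules of the two sides at ωB97M-V/def2-TZVP//B3LYP-D3(BJ)/def2-SVP in the gas phase came out 6.6 kcal/mol too high. The path has a reaction energy that comes to -20.6 kcal/mol between the minima at the two ends of the path, in electronic energy at ωB97M-V/def2-TZVP//B3LYP-D3(BJ)/def2-SVP in the gas phase. The path also has a reaction energy that comes to -18.9 kcal/mol between the minima at the two ends of the path, in electronic energy at B3LYP-D3(BJ)/def2-SVP in the gas phase.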